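The reactant `C[C:7](=[O:5])[C:8](C)(C)[O:6]O` carries a ketone and a hydroperoxide side by side. C7 is the carbonyl carbon: it holds a methyl group, the double bond to O5, and a single bond to C8. C8 is the neighbouring carbon with two methyl groups and the oxygen O6, and O6 in turn bears the hydroxyl end of the hydroperoxy group.

The product `C[C@:7]1([O:6]O)[O:5][C:8]1(C)C` is an epoxide. Its ring of three atoms is made of C7, O5 and C8, and the hydroperoxy group now stands on C7. Reading one drawing against the other gives the list of changes. C7-O6 forms. C8-O5 forms. C8-O6 breaks. C7-O5 drops to a single bond. The hydroperoxy group moves from one carbon to its neighbour while the carbonyl oxygen closes onto the carbon that was left. The reacting atoms C7, O5, C8 and O6 form a ring of four atoms at the transition state.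

Three questions are open. Do the two new bonds change together or one after the other? Where on the path does the transition state lie? How high is the barrier?

Two conventions come in ahead of the numbers: bond orders are Wiberg bond orders in the IAO basis, and what follows is electronic energy at B3LYP-D3(BJ)/def2-SVP in the gas phase wherever nothing else is named, with each barrier counted from the minimum at the reactant end of the path.

The place to look at on the way up is the pair of bonds at O6, the old one to C8 and the new one to C7, with the distance between O5 and C8 beside them. In the calculation, at 25% of the stretch of the path in which the bonds change the electronic energy at B3LYP-D3(BJ)/def2-SVP in the gas phase is 34.5 kcal/mol above the minimum at the reactant end of the path, with C7-O6 at 2.03 Å (bond order 0.18), C8-O5 at 2.36 Å (0.06), C8-O6 at 1.91 Å (0.60).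

What is the sequence of the two new bonds? For the migrating oxygen and the closing ring, along the path C7-O6 changes before C8-O5. For the two bonds at C8, along the path C8-O5 lags behind C8-O6.

Where is the top of the path? According to the computed profile, the transition state lies at 67% of the stretch of the path in which the bonds change.

How high is that top? The climb comes out as a barrier of 57.9 kcal/mol in electronic energy above the minimum at the reactant end of the path at B3LYP-D3(BJ)/def2-SVP in the gas phase. On the same geometries the second method yields a barrier of 62.0 kcal/mol in electronic energy above the minimum at the reactant end of the path at ωB97M-V/def2-TZVP//B3LYP-D3(BJ)/def2-SVP in the gas phase.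

Beyond the top the thing to watch is the epoxide ring, that is, the distance between O5 and C8, and with it how the hydroperoxy oxygen sits on its new carbon. Toward the product end, at 99% of the stretch of the path in which the bonds change the electronic energy at B3LYP-D3(BJ)/def2-SVP in the gas phase is 38.4 kcal/mol above the minimum at the reactant end of the path, with C7-O6 at 1.41 Å (bond order 0.93), C8-O5 at 1.71 Å (0.75), C8-O6 at 2.49 Å (0.04).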